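`CC[C:3](C)=[N+:7]=[N-:4].CC(=O)O[CH:5]=[CH2:2]`

Note to self on this one. C3 is the diazo carbon: it carries a methyl and an ethyl group and no hydrogen, and it is double-bonded to N7, which in turn is double-bonded to the terminal N4. The drawing puts a formal plus on N7 and a formal minus on N4. In the alkene, C5 carries one hydrogen and the acetate group through its oxygen, and C2 is the methylene end, double-bonded to C5. The whole reaction as drawn: `CC[C:3](C)=[N+:7]=[N-:4].CC(=O)O[CH:5]=[CH2:2]>>CC[C@@:3]1(C)[N:7]=[N:4][C@@H:5](OC(C)=O)[CH2:2]1`.

Reading across the arrow, this is a cycloaddition. The product is a five-membered ring with two neighbouring nitrogens and three carbons. Walking round it from C3, the ring runs through N7, N4, C5 and C2, and back to C3. Both ends of the diazo unit join the alkene in the same step: C3-C2 forms at the carbon end, and N4-C5 forms at the nitrogen end. C3-N7 drops to a single bond. C2-C5 drops to a single bond. N7 and N4 stay joined, drawn double in the product, and the product has no formal charges left.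

The pairing can be read straight off the product. The acetate-bearing C5 is now bonded to N4, and the ring methylene C2 lies between C3 and C5. Pairing C3 with C5 and N4 with C2 gives a different constitutional isomer, and that isomer is not the one drawn here. C3 and C5 are both stereocentres in the product: C3 has methyl, ethyl, N7 and C2 on it, and C5 has hydrogen, the acetate oxygen, N4 and C2. The drawing fixes a configuration at each.

Energies are electronic, at B3LYP-D3(BJ)/def2-SVP; the barrier is counted from the complex of the two partners; each number in a solvent rests on single points at the gas-phase geometries and is set against the gas phase; 0.5 kcal/mol or less counts as about the same. For this cycloaddition the calculation gives a barrier of 16.2 kcal/mol in the gas phase. Acetonitrile lowers the barrier by 2.1 kcal/mol in the conductor-like model and lowers it by 1.9 kcal/mol in SMD. Toluene lowers the barrier by 1.1 kcal/mol in the conductor-like model and lowers it by 0.8 kcal/mol in SMD. In the conductor-like model the barrier comes out 1.0 kcal/mol lower in acetonitrile than in toluene. Charges are IAO charges. The labelled atoms as drawn are C3, the diazo carbon, N7 and N4 of the diazo group, and C5 and C2 of the alkene; at them C3-C2 forms, N4-C5 forms, C3-N7 drops to a single bond and C2-C5 drops to a single bond. The labelled atoms bear 0.25 e less charge, whatever its sign, at the transition state than at the reactant end of the path. In every 100 steps computed alike whose labelled atoms bear over 0.10 e less charge, signs aside, at the transition state, acetonitrile in the conductor-like model lowers the barrier in 31, raises it in 33 and leaves it about the same in 36: this step belongs to the 31 with the lower barrier; in SMD acetonitrile lowers this step's barrier.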